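`CC(=O)c1ccc([C:8]2=[CH:7][CH2:6][N:5]=[N:3][CH2:4]2)cc1`

Which bonds have to be made and broken among C4, N3, N5, C6, C7 and C8? You can read that from the labels: `CC(=O)c1ccc([C:8]2=[CH:7][CH2:6][N:5]=[N:3][CH2:4]2)cc1>>CC(=O)c1ccc([C:8]([CH:7]=[CH2:6])=[CH2:4])cc1.[N:5]#[N:3]`. The step drawn here, read from left to right, is a retro-Diels-Alder loss of dinitrogen from a 3,6-dihydropyridazine to a diene.

Start with the ring on the left. It has six atoms, C8, C7, C6, N5, N3 and C4, with one double bond between C7 and C8 and another between N3 and N5. What has to break? C6-N5 breaks, and C4-N3 breaks. These are the two bonds that tie the nitrogen pair to carbon, and losing them opens the ring. What leaves? N3 and N5 leave as dinitrogen, and N3-N5 rises to a triple bond. What has to be made? In the drawing, no new pair of atoms becomes bonded. The change on the carbon side lies in the bonds already there: C6-C7 rises to a double bond, C8-C4 rises to a double bond, and C7-C8 drops to a single bond. The four carbons make up the diene chain C6, C7, C8, C4. What sits on them? C6 and C4 each carry two hydrogens, and in the diene they are its two methylene ends. C7 carries one hydrogen. C8 carries no hydrogen; it bears a phenyl ring with an acetyl group para to C8, and in the diene that ring stands on an inner carbon.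

As its zero a barrier has the reactant at its lowest located minimum; one level serves throughout, B3LYP-D3(BJ)/def2-SVP, and the energies are electronic; nothing was optimised in a solvent model: the gas-phase geometries are kept, and the energy in such a model is computed on them as they are. In a conductor-like polarizable continuum model of acetonitrile this step's barrier is 11.8 kcal/mol; in the SMD (solvation model based on density) continuum model of acetonitrile it is 12.7 kcal/mol: a change of +0.9 kcal/mol. Among the steps counted for the class, 345 in all, the barrier shifts by a median of +0.7 kcal/mol, in eight of ten steps by +0.5 kcal/mol to +0.9 kcal/mol; this step is one of the counted; it lies at the upper edge of that span. When a further step of the class is taken up, add 0.7 kcal/mol to the value in the conductor-like model of acetonitrile, and the result estimates that step's barrier in the SMD model of acetonitrile; that estimate has a margin of 0.2 kcal/mol (so far does the span reach from its median); the margin takes up the spread of the shift: how near a continuum model comes to a real solvent is another matter. For the step at hand, 11.8 kcal/mol plus 0.7 kcal/mol gives 12.5 kcal/mol; in the SMD model of acetonitrile the calculation finds 12.7 kcal/mol; the gap, 0.2 kcal/mol, lies inside the margin; the barrier in the conductor-like model of acetonitrile, left as it is, lies 0.9 kcal/mol from the value computed in the SMD model of acetonitrile.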